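The case under discussion is `COC(=O)C[N+:3](=[CH2:4])[O-:2].CCC[CH:6]=[CH2:5]>>CCC[C@H:6]1[O:2][N:3](CC(=O)OC)[CH2:4][CH2:5]1`. N3 bears a methylene group that carries the methyl ester, C4 is an unsubstituted methylene end, and O2 carries the formal negative charge. On the partner, C5 is a terminal methylene and C6 bears the propyl chain. As drawn, from left to right, this step is a 1,3-dipolar cycloaddition of a nitrone to an alkene. C4-C5 and O2-C6 form in this step, closing a five-membered ring of O2, N3, C4, C5 and C6. C4-N3 and C5-C6 each drop to a single bond.

From the structures, the forecaster reasoned that the ester-bearing methylene group on N3 would be a weak inductive acceptor and should lower the nitrone orbitals only slightly. With a plain alkene as partner, the frontier orbital gap was expected to stay large, and the barrier should be that of an unactivated cycloaddition. The forecaster thought that trading two pi bonds for two single bonds should release energy. It expected the weak nitrogen-oxygen bond kept in the ring, along with the nitrone stabilisation given up, to temper that release.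

As a convention for what comes next, unless something else is named, an energy here is an electronic energy at ωB97M-V/def2-TZVP on geometries from B3LYP-D3(BJ)/def2-SVP in the gas phase and a barrier is counted from the separated molecules. This step's numbers are for its endo transition state, which lies above the exo one. The calculation arrives at a 12.3 kcal/mol barrier at ωB97M-V/def2-TZVP//B3LYP-D3(BJ)/def2-SVP in the gas phase, in electronic energy, above the separated molecules. The blind forecast of 15.5 kcal/mol for the barrier in electronic energy above the separated molecules at ωB97M-V/def2-TZVP//B3LYP-D3(BJ)/def2-SVP in the gas phase lies 3.2 kcal/mol over the calculated value.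

With zero-point energy included, the climb comes out as a 13.9 kcal/mol barrier at ωB97M-V/def2-TZVP//B3LYP-D3(BJ)/def2-SVP in the gas phase, in electronic energy with zero-point energy, above the separated molecules. For the enthalpy, the calculation has a 13.3 kcal/mol barrier at ωB97M-V/def2-TZVP//B3LYP-D3(BJ)/def2-SVP in the gas phase, in enthalpy, above the separated molecules. The free energy of activation is the difference in free energy between the saddle point and the separated molecules in a chosen standard state, the quantity that enters the rate through transition state theory. The harmonic treatment yields a 27.2 kcal/mol barrier at ωB97M-V/def2-TZVP//B3LYP-D3(BJ)/def2-SVP in the gas phase, in free energy (harmonic, 1 atm), above the separated molecules. Treating the low modes after Grimme yields a 27.9 kcal/mol barrier at ωB97M-V/def2-TZVP//B3LYP-D3(BJ)/def2-SVP in the gas phase, in free energy (low modes after Grimme, 1 atm), above the separated molecules. A change of standard state produces a 25.3 kcal/mol barrier at ωB97M-V/def2-TZVP//B3LYP-D3(BJ)/def2-SVP in the gas phase, in free energy (harmonic, 1 M), above the separated molecules and, with the low modes after Grimme, a 26.0 kcal/mol barrier at ωB97M-V/def2-TZVP//B3LYP-D3(BJ)/def2-SVP in the gas phase, in free energy (low modes after Grimme, 1 M), above the separated molecules.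

Back in electronic energy, level after level on the same structures (the saddle point and the minima on both sides, from B3LYP-D3(BJ)/def2-SVP), the barrier in electronic energy above the separated molecules in the gas phase reads 5.7 kcal/mol at B3LYP-D3(BJ)/def2-SVP, 13.8 kcal/mol at B3LYP/6-31G(d), 11.4 kcal/mol at M06-2X/6-311+G(d,p), 13.5 kcal/mol at ωB97X-D/def2-TZVP and 12.3 kcal/mol at ωB97M-V/def2-TZVP. Taking the other levels one at a time, set against B3LYP-D3(BJ)/def2-SVP, B3LYP/6-31G(d)//B3LYP-D3(BJ)/def2-SVP raises the barrier, counted from the separated molecules, by 8.1 kcal/mol; both barriers are in electronic energy in the gas phase. Next, set against B3LYP-D3(BJ)/def2-SVP, M06-2X/6-311+G(d,p)//B3LYP-D3(BJ)/def2-SVP raises the barrier, counted from the separated molecules, by 5.7 kcal/mol; both barriers are in electronic energy in the gas phase. Last among them, set against B3LYP-D3(BJ)/def2-SVP, ωB97X-D/def2-TZVP//B3LYP-D3(BJ)/def2-SVP raises the barrier, counted from the separated molecules, by 7.8 kcal/mol; both barriers are in electronic energy in the gas phase.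

Continuum solvent comes at the end of this survey: the barrier, counted from the separated molecules, rises by 1.8 kcal/mol on the way from the gas phase into a conductor-like polarizable continuum model of toluene, at B3LYP-D3(BJ)/def2-SVP, in electronic energy. For the second model of that medium, the barrier, counted from the separated molecules, rises by 2.0 kcal/mol on the way from the gas phase into the SMD (solvation model based on density) continuum model of toluene, at B3LYP-D3(BJ)/def2-SVP, in electronic energy. Turning to the other medium, the barrier, counted from the separated molecules, rises by 3.5 kcal/mol on the way from the gas phase into a conductor-like polarizable continuum model of acetonitrile, at B3LYP-D3(BJ)/def2-SVP, in electronic energy. With its second model, the barrier, counted from the separated molecules, rises by 3.1 kcal/mol on the way from the gas phase into the SMD (solvation model based on density) continuum model of acetonitrile, at B3LYP-D3(BJ)/def2-SVP, in electronic energy.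

The step leads to the ring `CCC[C@@H]1CCN(CC(=O)OC)O1`. The path shows a reaction energy of -28.7 kcal/mol at B3LYP-D3(BJ)/def2-SVP in the gas phase, in electronic energy, between the minima at the two ends of the path. The calculation records a reaction energy of -33.0 kcal/mol at ωB97M-V/def2-TZVP//B3LYP-D3(BJ)/def2-SVP in the gas phase, in electronic energy, between the minima at the two ends of the path. The two sides show a reaction energy of -37.5 kcal/mol at ωB97M-V/def2-TZVP//B3LYP-D3(BJ)/def2-SVP in the gas phase, in electronic energy, between the separate, relaxed molecules of the two sides. The blind forecast of -27.0 kcal/mol for the reaction energy in electronic energy between the separate, relaxed molecules of the two sides at ωB97M-V/def2-TZVP//B3LYP-D3(BJ)/def2-SVP in the gas phase lies 10.5 kcal/mol over the calculated value.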